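For the step `C[Se@:2]([CH2:5][C:1](c1ccc([N+](=O)[O-])cc1)=[CH2:9])=[O:7]>>C[Se:2][O:7][CH2:9][C:1](c1ccc([N+](=O)[O-])cc1)=[CH2:5]`, how high is the barrier at each level of theory, and what does going from the level of the geometry to each other level do to it?

In the reactant, Se2 carries a methyl group, O7 and the methylene carbon C5. C5 is bonded to C1, and C1 bears a para-nitrophenyl group and the terminal methylene carbon C9, joined to it by a double bond. In the product, O7 stands between Se2 and C9, and the methyl group stays on Se2. C9-O7 forms and C5-Se2 breaks. Se2-O7 drops to a single bond, C9-C1 drops to a single bond, and C1-C5 rises to a double bond. The step drawn here, read from left to right, is a [2,3]-sigmatropic rearrangement of an allylic sulfoxide or selenoxide (the Mislow-Evans type). At the saddle point the reacting atoms form a ring of five atoms.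

The saddle point and the minima on both sides were optimised at B3LYP-D3(BJ)/def2-SVP in gas phase, and every other level is a single point on those structures. What happens to the barrier when the functional or the basis set is changed? And what happens to the reaction energy?

Unless something else is named, barriers are counted from the reactant at its lowest located minimum and given in electronic energy, in the gas phase, at B3LYP-D3(BJ)/def2-SVP. Staying with the basis set of the geometry's own level, from B3LYP-D3(BJ)/def2-SVP to B3LYP/def2-SVP//B3LYP-D3(BJ)/def2-SVP the barrier, counted from the reactant at its lowest located minimum, moves by 0.7 kcal/mol: the two values count as about the same; both barriers are in electronic energy in the gas phase. Changing the basis set alone, from B3LYP-D3(BJ)/def2-SVP to B3LYP-D3(BJ)/6-31G(d)//B3LYP-D3(BJ)/def2-SVP the barrier, counted from the reactant at its lowest located minimum, moves by 0.1 kcal/mol: the two values count as about the same; both barriers are in electronic energy in the gas phase. With that basis set kept and another functional in place, from B3LYP-D3(BJ)/def2-SVP to M06-2X/6-31G(d)//B3LYP-D3(BJ)/def2-SVP the barrier, counted from the reactant at its lowest located minimum, rises by 4.2 kcal/mol; both barriers are in electronic energy in the gas phase. The remaining two levels each bring another functional and another basis set. For the first of them, from B3LYP-D3(BJ)/def2-SVP to ωB97M-V/def2-TZVP//B3LYP-D3(BJ)/def2-SVP the barrier, counted from the reactant at its lowest located minimum, rises by 7.3 kcal/mol; both barriers are in electronic energy in the gas phase. For the second, from B3LYP-D3(BJ)/def2-SVP to ωB97X-D/def2-TZVP//B3LYP-D3(BJ)/def2-SVP the barrier, counted from the reactant at its lowest located minimum, rises by 8.6 kcal/mol; both barriers are in electronic energy in the gas phase.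

Now the barriers themselves, in the same sequence, opened by the geometry's own level. Level after level on the same structures (the saddle point and the minima on both sides, from B3LYP-D3(BJ)/def2-SVP), the barrier in electronic energy above the reactant at its lowest located minimum in the gas phase reads 7.1 kcal/mol at B3LYP-D3(BJ)/def2-SVP, 7.8 kcal/mol at B3LYP/def2-SVP, 7.0 kcal/mol at B3LYP-D3(BJ)/6-31G(d), 11.3 kcal/mol at M06-2X/6-31G(d), 14.4 kcal/mol at ωB97M-V/def2-TZVP and 15.7 kcal/mol at ωB97X-D/def2-TZVP.

The reaction energies come in the same sequence. For the step as a whole, the calculation arrives at a reaction energy of -19.6 kcal/mol between the reactant and the product, each at its lowest located minimum, in electronic energy at B3LYP-D3(BJ)/def2-SVP in the gas phase. Staying with that basis set, the next value is a reaction energy of -20.9 kcal/mol between the reactant and the product, each at its lowest located minimum, in electronic energy at B3LYP/def2-SVP//B3LYP-D3(BJ)/def2-SVP in the gas phase. Changing the basis set alone, the calculation has a reaction energy of -19.2 kcal/mol between the reactant and the product, each at its lowest located minimum, in electronic energy at B3LYP-D3(BJ)/6-31G(d)//B3LYP-D3(BJ)/def2-SVP in the gas phase. With another functional on that basis set, the entry is a reaction energy of -24.5 kcal/mol between the reactant and the product, each at its lowest located minimum, in electronic energy at M06-2X/6-31G(d)//B3LYP-D3(BJ)/def2-SVP in the gas phase. The remaining two levels close the series, beginning with a reaction energy of -15.5 kcal/mol between the reactant and the product, each at its lowest located minimum, in electronic energy at ωB97M-V/def2-TZVP//B3LYP-D3(BJ)/def2-SVP in the gas phase. The series ends with a reaction energy of -13.2 kcal/mol between the reactant and the product, each at its lowest located minimum, in electronic energy at ωB97X-D/def2-TZVP//B3LYP-D3(BJ)/def2-SVP in the gas phase.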